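`COC(=O)[C:6]1=[CH:5][C@@H:8]2C[C@](C)(CO)[C@H:4]1[O:3][C:2]2=O`

Two bonds have to break in this step, C8-C2 and C4-O3, and the change reads from left to right in `COC(=O)[C:6]1=[CH:5][C@@H:8]2C[C@](C)(CO)[C@H:4]1[O:3][C:2]2=O>>COC(=O)[C:6]1=[CH:4][C@@](C)(CO)C[CH:8]=[CH:5]1.O=[C:2]=[O:3]`. As drawn, from left to right, this step is a retro-Diels-Alder loss of carbon dioxide from the bicyclic adduct of a 2-pyrone and an alkene.

Start with the left-hand structure. Its carbon ring has six members: C4, C6, C5, C8, a methylene carbon and a quaternary carbon. C4 and C8 are the bridgeheads, and three two-atom bridges run between them. One is C6 and C5, joined by a double bond. One is the quaternary carbon and the methylene carbon, with the quaternary carbon on C4 and the methylene carbon on C8. The third is the lactone bridge: O3 sits on C4, C2 sits on C8, and C2 also carries a carbonyl oxygen.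

Now the groups at the atoms that change. C6 has no hydrogen; it carries the methyl ester group and is joined to C4 and C5. C5 carries one hydrogen and stands between C6 and C8. C4 carries one hydrogen, and besides O3 and C6 its neighbour is the quaternary carbon, which bears a methyl group and a hydroxymethyl group. C8 also carries one hydrogen, and its neighbours are C2, C5 and the methylene carbon. So C4 has the ester-bearing carbon on one side and the quaternary carbon on the other, while C8 has C5 and the methylene carbon.

Break C8-C2 and C4-O3 and the lactone bridge comes away as one molecule, carbon dioxide. C2 keeps its carbonyl oxygen and O3, and O3-C2 rises to a double bond. The six-membered carbon ring stays, and its bonds are redrawn in the same step: C8-C5 rises to a double bond, C6-C4 rises to a double bond, and C5-C6 drops to a single bond.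

The product ring is therefore a diene, with the methyl ester group on C6, an inner carbon of that diene. The quaternary carbon keeps its methyl and hydroxymethyl groups and stands on C4, and the methylene carbon stands on C8. Each of C4, C5 and C8 still carries its one hydrogen.

Energies are electronic, at B3LYP-D3(BJ)/def2-SVP in the gas phase, counted from the minimum at the reactant end of the path; how far a bond has come means the share made of its change in Wiberg bond order between the path's two ends. 32.4 kcal/mol up to the saddle point, -8.1 kcal/mol from end to end of the path. The saddle point has C8-C2 at 1.83 Å (bond order 0.54) and C4-O3 at 2.14 Å (bond order 0.29). On the mean the two breaking bonds have come 55% of their way at the saddle point; the 246 steps of its class computed alike show a median of 54%, eight of ten between 53% and 55%: this step lies at the upper edge of that span, within a point of its end. Halved at the median of their reaction energies, -9.5 kcal/mol, these steps show a median of 54% at the saddle points of the more downhill half and of 54% in the other half: within a point of each other: in this class the two halves do not part; this step is of the less downhill half. Three classes computed alike, in the order of their median reaction energies, each with that median and with the median of how far the bonds have come at its saddle points: a 1,3-dipolar cycloaddition of an azomethine imine to an alkene, 126 steps: -37.4 kcal/mol, 31%; this step's class, 246 steps: -9.5 kcal/mol, 54%; a [2,3]-sigmatropic rearrangement of a propargylic sulfenate to an allenyl sulfoxide, 78 steps: +4.1 kcal/mol, 50%. In 0 of every 100 steps of this step's class the bond that stands in C8-C2's place is further along at the saddle point than the one in C4-O3's, in 100 the other way round; in 0 the two are level or no call can be made; in this step C4-O3 is the further along. Within one point of the median of this step's class: there lie eight of ten or more of its steps, and so much a next step of the class has to allow for. At the more reliable ωB97M-V/def2-TZVP the median reaction energy for the [2,3]-sigmatropic rearrangement of a propargylic sulfenate to an allenyl sulfoxide would be about -4 kcal/mol in place of +4.1 kcal/mol, so over half of the steps counted for it are downhill, not uphill.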